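The bonds to make and break are labelled in the reaction as drawn, `CSC(=S)O[C@H](C)[CH2:1][CH2:6][O:9][C:2](C)=[O:7]>>CSC(=S)O[C@H](C)[CH:1]=[CH2:6].C[C:2](=[O:9])[OH:7]`: H1-O7 has to be made, H1-C1 and C6-O9 have to be broken. As drawn, from left to right, this step is an ester pyrolysis (syn elimination of an acid from a carboxylic or carbonic ester).

The reactant, `CSC(=S)O[C@H](C)[CH2:1][CH2:6][O:9][C:2](C)=[O:7]`, carries two oxygen-linked groups on one short carbon chain. At one end of the chain stands an acetate. Its carbonyl carbon C2 bears a methyl group, O7 is its carbonyl oxygen, and O9 is the oxygen that joins it to the chain. O9 is bonded to the methylene carbon C6. C6 is bonded to C1, a second methylene carbon, and H1 is one of the two hydrogens on C1. C1 is also bonded to a stereocentre that bears a methyl group, a hydrogen and an oxygen. That oxygen belongs to a xanthate group, with a carbon-sulfur double bond and a second sulfur that carries a methyl group. None of the bonds of the xanthate group or the stereocentre is among those that change.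

The step starts from one molecule and gives two. The carbonyl oxygen O7 takes up H1 from C1, and O9 parts from C6. C1-C6 rises to a double bond. O9-C2 rises to a double bond, and C2-O7 drops to a single bond. At the saddle point the six reacting atoms H1, C1, C6, O9, C2 and O7 form a ring. New on one side is a terminal alkene, `[CH2:6]=[CH:1][C@@H](C)OC(=S)SC`, with one hydrogen on C1 and two on C6. On the other side stands acetic acid, `C[C:2](=[O:9])[OH:7]`, with the former H1 on O7 and with O9 as its carbonyl oxygen.

On geometries from B3LYP-D3(BJ)/def2-SVP throughout: electronic energies in the gas phase, with barriers from the reactant at its lowest located minimum. 51.5 kcal/mol at M06-2X/def2-TZVP, 50.1 kcal/mol at ωB97M-V/def2-TZVP: this step's barrier moves by -1.4 kcal/mol between the two. That move has a median of -2.5 kcal/mol in its class (202 steps computed alike) and runs from -2.8 kcal/mol to -1.6 kcal/mol in eight of ten: this step lies over the upper end of that span. For a next step of this class computed alike: add the class's median to the barrier at M06-2X/def2-TZVP and allow for 0.9 kcal/mol: in eight of ten or more of these steps the sum lay that near the barrier at ωB97M-V/def2-TZVP. For this step the sum is 49.0 kcal/mol and the barrier at ωB97M-V/def2-TZVP 50.1 kcal/mol: 1.1 kcal/mol apart, outside the allowance; with nothing added the two barriers lie 1.4 kcal/mol apart; this step is one of the 202 steps counted.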